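`F[C:1]([CH:8]=[CH2:6])=[CH2:4].O=C1C=C(Cl)C(=O)[CH:9]=[CH:3]1`

Every member of this series carries its varied group on C1, an inner carbon of the diene, so the group sits directly on a reacting atom. C1 is bonded to the methylene end C4 and to C8, and C8 is bonded to the methylene end C6. The four dienes are `C=CC(=C)F` with a fluoro group, `C=CC(=C)Br` with a bromo group, `C=CC(=C)C` with a methyl group and `C=CC(=C)Cl` with a chloro group. The partner is the same throughout: `O=C1[CH:3]=[CH:9]C(=O)C(Cl)=C1`. Its reacting double bond C3-C9 carries one hydrogen on each carbon, and each of these two carbons is bonded to a carbonyl carbon. The chlorine stands on the other double bond of the ring, one carbonyl carbon away from C9, so no reacting atom bears it. The fluoro member serves as the drawn example: `F[C:1]([CH:8]=[CH2:6])=[CH2:4].O=C1C=C(Cl)C(=O)[CH:9]=[CH:3]1>>O=C1C=C(Cl)C(=O)[C@@H:9]2[CH2:4][C:1](F)=[CH:8][CH2:6][C@H:3]12`. In every member C6-C3 forms, C4-C9 forms, C8-C1 rises to a double bond, C6-C8 drops to a single bond, C1-C4 drops to a single bond and C3-C9 drops to a single bond. The reacting atoms form a ring of six atoms at the transition state. As drawn, the members fall into two groups: in the fluoro, chloro and bromo members a halogen atom is bonded to C1, and in the methyl member a carbon atom is.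

From the structures alone, the forecaster reasoned that the two carbonyl groups and the chlorine would make the ring strongly electron-poor, so that the barrier would depend mainly on how electron-rich the diene termini would be. The methyl group was thought to be a clean donor, and the forecaster expected that it would give the lowest barrier of the four. The forecaster reasoned that all three halogens would withdraw electron density through the bonds while donating through their lone pairs. Fluorine should be the strongest withdrawer and should leave the poorest diene, so the forecaster expected that the fluoro member would sit highest. Chlorine should withdraw less strongly, and bromine should withdraw least of the three. Bromine should be the most polarizable, and its diene should be the richest of the halogen set. The forecaster expected that the barriers would rise in the order methyl, bromo, chloro, fluoro.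

Energies now enter, and the level is ωB97M-V/def2-TZVP//B3LYP-D3(BJ)/def2-SVP in the gas phase and the energies are given in electronic energy, unless something else is named; a barrier is counted from the separated molecules. The members are compared by their exo transition states, and the endo ones are left out. The blind forecast that the barriers would rise in the order the methyl member, the bromo member, the chloro member and the fluoro member holds as far as the calculation tells them apart: in rising order of the barrier in electronic energy above the separated molecules at ωB97M-V/def2-TZVP//B3LYP-D3(BJ)/def2-SVP in the gas phase: the methyl member, 15.8 kcal/mol, and the bromo member, 15.9 kcal/mol, and the chloro member, 16.1 kcal/mol, about the same; the fluoro member, 17.2 kcal/mol. Across the four, the calculation gives a range of 1.4 kcal/mol between the lowest and the highest value of the barrier in electronic energy above the separated molecules at ωB97M-V/def2-TZVP//B3LYP-D3(BJ)/def2-SVP in the gas phase in the series. A second set of barriers comes to a range of 1.7 kcal/mol between the lowest and the highest value of the barrier in electronic energy above the separated molecules at B3LYP-D3(BJ)/def2-SVP in the gas phase in the series.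

Which other quantity shifts from member to member along with the barrier? The reaction energy comes next, one member at a time. The fluoro diene has a reaction energy for the fluoro member of -44.9 kcal/mol in electronic energy between the separate, relaxed molecules of the two sides at ωB97M-V/def2-TZVP//B3LYP-D3(BJ)/def2-SVP in the gas phase. With the chloro group on C1 comes a reaction energy for the chloro member of -45.8 kcal/mol in electronic energy between the separate, relaxed molecules of the two sides at ωB97M-V/def2-TZVP//B3LYP-D3(BJ)/def2-SVP in the gas phase. The methyl diene shows a reaction energy for the methyl member of -45.8 kcal/mol in electronic energy between the separate, relaxed molecules of the two sides at ωB97M-V/def2-TZVP//B3LYP-D3(BJ)/def2-SVP in the gas phase. For the bromo diene the figure is a reaction energy for the bromo member of -46.0 kcal/mol in electronic energy between the separate, relaxed molecules of the two sides at ωB97M-V/def2-TZVP//B3LYP-D3(BJ)/def2-SVP in the gas phase.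

The saddle point itself is the next place to look, and charges are IAO charges and bond orders are Wiberg bond orders in the IAO basis, at B3LYP-D3(BJ)/def2-SVP. Attention moves to the methylene end C4, the terminus bonded to the carbon that bears the varied group. In rising order of the charge on C4 at the transition state: the fluoro member, -0.29 e; the chloro member, -0.25 e, and the bromo member, -0.24 e, and the methyl member, -0.24 e, about the same. The other three carbons that take up new bonds carry a charge of -0.22 e on C6 at the transition state of the fluoro member, a charge of -0.19 e on C3 and a charge of -0.17 e on C9. In the methyl diene the same carbons carry a charge of -0.23 e on C6 at the transition state of the methyl member, a charge of -0.18 e on C3 and a charge of -0.18 e on C9.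

How far have the two new bonds come at that point? The transition state is early in all four members. On average the two forming bonds stand at 35% of their change in bond order at the transition state of the fluoro member, and on average the two forming bonds stand at 34% of their change in bond order at the transition state of the chloro member. On average the two forming bonds stand at 34% of their change in bond order at the transition state of the methyl member, and on average the two forming bonds stand at 34% of their change in bond order at the transition state of the bromo member. How evenly do the bonds change? At the transition state of the fluoro member, C4-C9 and C6-C3 are about equally far along, and C4-C9 and C6-C3 are about equally far along at the transition state of the chloro member. At the transition state of the methyl member, C4-C9 and C6-C3 are about equally far along, and at the transition state of the bromo member, C4-C9 and C6-C3 are about equally far along. The calculation assigns a synchronicity of 0.99 at the transition state of the fluoro member and a synchronicity of 0.98 at the transition state of the chloro member. The remaining two dienes show a synchronicity of 0.98 at the transition state of the methyl member and a synchronicity of 0.98 at the transition state of the bromo member. The optimised structures place C6-C3 at 2.26 Å at the transition state of the fluoro member and C6-C3 at 2.27 Å at the transition state of the chloro member. The same bond stands as C6-C3 at 2.26 Å at the transition state of the methyl member and C6-C3 at 2.27 Å at the transition state of the bromo member.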